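Start with the drawing, and read off which groups sit on and next to the reacting atoms: `C[C@H:4]1[CH:2]=[C:9](c2cc(F)cc(F)c2)[CH2:1][C:5]1=[O:3]>>C/[CH:4]=[CH:2]/[C:9](c1cc(F)cc(F)c1)=[CH2:1].[C-:5]#[O+:3]`. As drawn, from left to right, this step is a cheletropic loss of carbon monoxide from a cyclic ketone to a diene.

What do you see in the reactant? You see a five-membered cyclic ketone with one double bond in the ring. Which atoms carry what? The carbonyl carbon C5 holds O3 and has two ring neighbours, C4 and C1. C4 is a stereocentre that bears a methyl group and one hydrogen. C1 is a methylene carbon. Its other ring neighbour is C9, which carries a phenyl ring with fluorine at both meta positions. C9 is double-bonded to C2, which bears one hydrogen and is joined to C4.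

Now, which bonds change? C4-C5 breaks and C1-C5 breaks, and these are the two bonds that hold the carbonyl carbon in the ring. C5 departs with O3 as carbon monoxide, drawn with a negative formal charge on C5 and a positive one on O3. C5-O3, a double bond in the ketone, is a triple bond in that small molecule. What is left is an open chain of four carbons: C4, C2, C9 and C1. C4-C2 rises to a double bond, drawn trans, with the methyl group on C4 opposite C9. C9-C1 rises to a double bond. C2-C9 drops to a single bond.

Each barrier stands above the reactant at its lowest located minimum; no structure was relaxed in a solvent model: each such model acts on the gas-phase geometries as they are; barriers are told in electronic energy, at B3LYP-D3(BJ)/def2-SVP. The barrier of this step is 52.7 kcal/mol in the gas phase, 54.9 kcal/mol in a conductor-like polarizable continuum model of acetonitrile; that makes a shift of +2.2 kcal/mol. Looking at all 453 counted steps of this class, the barrier shifts by a median of +1.9 kcal/mol, in eight of ten steps by +1.0 kcal/mol to +2.4 kcal/mol; this step is one of the counted; it lies within that span. With a further step of the class in view, its barrier in the gas phase plus 1.9 kcal/mol stands for the one in the conductor-like model of acetonitrile, plus or minus 0.9 kcal/mol (so far does the span reach from its median); what the margin covers is the shift's spread among the counted steps, not a model's error. For the step at hand, 52.7 kcal/mol plus 1.9 kcal/mol gives 54.6 kcal/mol, beside 54.9 kcal/mol computed in the conductor-like model of acetonitrile; the gap, 0.3 kcal/mol, lies inside the margin; the barrier in the gas phase, left as it is, lies 2.2 kcal/mol from the value computed in the conductor-like model of acetonitrile.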